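Bonds to make and break in `C=[CH:9][O:4][C:5](=C)[OH:6]>>C=[C:5]=[O:4].C=[CH:9][OH:6]`, by atom label: C9-O6 forms, while C9-O4 and C5-O6 break. Its class: steps of two public data sets, computed anew, in which bonds between the same elements form, break and change their order in the same pattern.

One molecule, `C=[CH:9][O:4][C:5](=C)[OH:6]`, splits into two, `C=[C:5]=[O:4]` and `C=[CH:9][OH:6]`. In the reactant O4 is the bridging oxygen between two carbons. On one side of it stands C9, which carries one hydrogen and is double-bonded to an unlabelled methylene end, making that side a vinyl group. On the other side stands C5, which has a methylene end of its own, also joined by a double bond, and bears the hydroxy group, O6 with its hydrogen. So C5 holds two oxygens, and that half of the molecule is an enol. O6 starts out bonded to C5 and to its hydrogen, and C9 starts out with O4 as its one oxygen.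

The vinyl group has to change oxygens: it is attached at O4 on the left of the arrow and at O6 on the right. O6 carries its hydrogen across unchanged, and no carbon-carbon bond stands among the changes. Both methylene ends stay as drawn. At the saddle point the reacting atoms C9, O4, C5 and O6 form a ring of four atoms.

New in the products are the C9-O6 bond, which gives vinyl alcohol with its hydroxy group on C9, and the double bond C5-O4. That second change leaves C5 with two double bonds, one to its methylene end and one to O4, which is ketene.

The geometries come from B3LYP-D3(BJ)/def2-SVP; the barriers, electronic energies in the gas phase, count from the minimum at the reactant end of the path. The barrier of this step: 66.6 kcal/mol at B3LYP/def2-SVP; 66.1 kcal/mol at B3LYP-D3(BJ)/def2-SVP; the move, -0.5 kcal/mol. Among the 112 steps of its class computed alike the median move is -0.7 kcal/mol; between -1.5 kcal/mol and -0.1 kcal/mol lie eight of ten: this step lies inside that span. For a next step of this class computed alike: add the class's median to the barrier at B3LYP/def2-SVP and allow for 0.8 kcal/mol: in eight of ten or more of these steps the sum lay that near the barrier at B3LYP-D3(BJ)/def2-SVP. For this step too the sum came within the allowance: 65.9 kcal/mol, 0.2 kcal/mol from its barrier at B3LYP-D3(BJ)/def2-SVP; without the median added the miss is 0.5 kcal/mol; this step is one of the 112 steps counted.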